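What correction belongs to the reaction energy of this step, and what margin do I keep on it?

Start with the drawing, `C[C:3]#[N+:2][CH2-:7].CO/[CH:8]=[CH:6]/[N+](=O)[O-]>>CO[C@H:8]1[CH2:7][N:2]=[C:3](C)[C@@H:6]1[N+](=O)[O-]`, where a methyl group sits on C3, a methoxy group on C8 and a nitro group on C6.

The step drawn here, read from left to right, is a 1,3-dipolar cycloaddition of a nitrile ylide to an alkene.

The nitrile ylide on the left, `[CH2-:7][N+:2]#[C:3]C`, carries a formal positive charge on N2 and a formal negative charge on C7, its methylene end. The alkene beside it, `CO/[CH:8]=[CH:6]/[N+](=O)[O-]`, has a double bond between C6 and C8, and its methoxy and nitro groups stand on opposite sides of that bond as drawn. On the product side stands one molecule, `CO[C@H]1CN=C(C)[C@@H]1[N+](=O)[O-]`, built on a five-membered ring.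

Two bonds form, C3-C6 and C7-C8. C3 and C7 both stand on N2, so the two alkene carbons close the ring between them. C6-C8 drops to a single bond. The triple bond of the ylide is gone, and a carbon-nitrogen double bond stands in the ring in its place, between the same two atoms, N2 and C3. The formal charges on N2 and C7 are gone as well. C6 and C8 are both drawn as stereocentres in the product.

The class is one in which two molecules become one; a reaction energy here is the product side's energy less the reactant side's, taken between the separate, relaxed molecules of the two sides; geometries, harmonic frequencies and energies are all computed at B3LYP-D3(BJ)/def2-SVP in the gas phase; each species counts as an ideal gas at 1 atm, 298.15 K.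

This step has an electronic reaction energy of -66.2 kcal/mol; in free energy it stands at -47.9 kcal/mol: a correction of +18.3 kcal/mol.

By itself the entropy term is +14.5 kcal/mol: of two molecules' translation and rotation only one molecule's is left in the product; beside the entropy term stands +3.8 kcal/mol of zero-point energy and thermal enthalpy.

Taking every class together, over 22,021 computed steps in which two molecules become one, none larger than 28 non-hydrogen atoms, +18.1 kcal/mol is the median correction, and from +16.1 kcal/mol to +19.7 kcal/mol lie four in five; so a step of no known class is estimated by its electronic reaction energy plus 18.1 kcal/mol, with 2.0 kcal/mol as the margin. That margin comes from the classes counted, most of them cycloadditions, and does not hold for every class: many steps that join two molecules add only about 15 kcal/mol.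

Narrowed to this class (262 counted steps) the median correction is +19.4 kcal/mol and four in five fall between +18.3 kcal/mol and +20.3 kcal/mol; this step lies at the lower end of that range.

For a further step of the class: add 19.4 kcal/mol to its electronic reaction energy to obtain the one in free energy; margin 1.1 kcal/mol, that range's farthest reach from its median; the margins told here describe the correction's spread, not the reaction energy's accuracy.

Worked on this step, the rule by the count of molecules gives -48.1 kcal/mol; computed: -47.9 kcal/mol; 0.2 kcal/mol apart, inside the count's margin of 2.0 kcal/mol.

By the class's median, -66.2 kcal/mol plus 19.4 kcal/mol, the estimate for this step is -46.8 kcal/mol: a gap of 1.1 kcal/mol to the computed -47.9 kcal/mol, inside the class's margin of 1.1 kcal/mol; here the coarser rule comes nearer. On the same geometries the more reliable ωB97M-V/def2-TZVP gives this step an electronic reaction energy of -74.0 kcal/mol.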